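Which bonds change, between which labelled atoms, in the step `CC(C)O[C:7]1=[CH:9][C@@:5](C)([C:1](C)=O)[CH:8]=[CH:4]1>>CC(C)O[C:7]1=[CH:4][CH:8]=[C:5](C)[C@@H:9]1[C:1](C)=O`, and what does each reacting atom bear on either side of it?

The reactant has a ring of five carbons: C5, C9, C7, C4 and C8. C5 is its one saturated ring carbon and a stereocentre as drawn. It bears a methyl group and an acetyl group, and the acetyl group is attached through its carbonyl carbon, C1. C9 and C8 stand next to C5, and each bears one hydrogen. C9 lies between C5 and C7. C7 bears an isopropoxy group through its oxygen and is double-bonded to C9. C8 is double-bonded to C4, which bears one hydrogen and is joined to C7 by a single bond.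

As drawn, from left to right, this step is a [1,5]-sigmatropic shift of an acyl group around a cyclopentadiene ring.

The acetyl group stays whole, with C1 keeping its methyl group and its carbonyl oxygen. At its point of attachment, C1-C5 breaks and C1-C9 forms. The ring itself keeps all five carbons, and its double bonds change places. C5-C8 rises to a double bond, and C9-C7 drops to a single bond. C7-C4 rises to a double bond, and C4-C8 drops to a single bond.

What is new in the product is a saturated ring carbon at C9, now a stereocentre, which bears one hydrogen and the acetyl group and stands next to C7. C5 now bears its methyl group alone and is double-bonded to C8, and C7 keeps the isopropoxy group and is double-bonded to C4.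

In this class one molecule passes through the saddle point; level, geometries and harmonic frequencies: B3LYP-D3(BJ)/def2-SVP, gas phase; both barriers count from the reactant at its lowest located minimum. The energy that vibrations keep at absolute zero, the zero-point energy, differs between starting point and saddle point: that difference is added. The barrier goes from 27.5 kcal/mol in electronic energy to 26.2 kcal/mol with zero-point energy: by -1.3 kcal/mol. 145 reactions of the class are counted: their median correction is -1.0 kcal/mol, and four of five run from -1.5 kcal/mol to -0.8 kcal/mol. A margin of 0.5 kcal/mol around the electronic barrier less 1.0 kcal/mol took in at least four in five of these reactions: keep it for a further reaction. What the median correction gives here, 26.5 kcal/mol, misses the computed 26.2 kcal/mol by 0.3 kcal/mol: inside the margin.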